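In `[CH2:4]=[CH:3][CH:5]=[O:6].C1C[CH:8]=[CH:2]1>>C1C[C@@H:8]2[O:6][CH:5]=[CH:3][CH2:4][C@H:2]12`, a formyl group sits on C3, next to the methylene end C4 of the heterodiene `[CH2:4]=[CH:3][CH:5]=[O:6]`, and the oxygen of that group, O6, is itself a reacting atom. The alkene `[CH:8]1=[CH:2]CC1` is cyclobutene: C2 and C8 are its doubly bonded carbons, each bearing one hydrogen, and two methylene groups complete its four-membered ring. As drawn, from left to right, this step is a hetero-Diels-Alder reaction of a heterodiene with an alkene. The heterodiene has the double bonds C4-C3 and C5-O6, joined by the single bond C3-C5. Two bonds form: C4-C2 joins the methylene end to one alkene carbon, and O6-C8 joins the oxygen to the other. C4-C3 and C5-O6 each drop to a single bond, C3-C5 rises to a double bond, and C2-C8 drops to a single bond. The product `[CH:3]1=[CH:5][O:6][C@H:8]2CC[C@H:2]2[CH2:4]1` has a new six-membered ring containing oxygen, fused at C2-C8 to the four-membered ring; C8 bears O6, and C2 bears C4. Measured from the separated molecules, the two barriers share one level, B3LYP-D3(BJ)/def2-SVP, which also gave geometries and harmonic frequencies; each gas counts as ideal, 1 atm, 298.15 K; in this class two molecules meet at the saddle point. A Gibbs free energy of activation adds to the electronic barrier the changes in zero-point energy, thermal enthalpy and, times minus the temperature, entropy. In electronic energy the barrier is 14.7 kcal/mol, in free energy 29.2 kcal/mol: this step's correction comes to +14.5 kcal/mol. Taken alone the entropy term amounts to +13.5 kcal/mol; joining two freely moving molecules into one unit at the saddle point trades translation and rotation for vibration. The class is counted over 153 steps: their median correction is +14.6 kcal/mol, and four in five of them fall between +13.8 kcal/mol and +15.5 kcal/mol; the step told here lies inside that range. On a further step of the class add 14.6 kcal/mol to the electronic barrier and keep a margin of 0.9 kcal/mol: that held in at least four of five counted steps. 14.7 kcal/mol plus 14.6 kcal/mol makes 29.3 kcal/mol; computed: 29.2 kcal/mol; the gap, 0.1 kcal/mol, lies inside the margin. The path computed for this step runs through the exo saddle point, though the endo one is lower in energy.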